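`[CH3:8][OH:4].C/[N:9]=[CH:6]/c1ccc(F)cc1`

The bonds to be made are H8-C6 and H4-N9, and the bonds to be broken are H8-C8 and O4-H4, in the reaction `[CH3:8][OH:4].C/[N:9]=[CH:6]/c1ccc(F)cc1>>[CH2:8]=[O:4].C[NH:9][CH2:6]c1ccc(F)cc1`. As drawn, from left to right, this step is an uncatalysed transfer of two hydrogens from an alcohol to an imine. The alcohol is methanol: C8 carries three hydrogens, H8 among them, and O4, joined to C8 by a single bond, carries H4. The imine has a double bond between C6 and N9. N9 carries a methyl group and no hydrogen. C6 carries one hydrogen and a para-fluorophenyl ring, a six-membered carbon ring with the fluorine on the carbon opposite the one bonded to C6. Neither the methyl group nor that ring holds a bond that changes between the two sides of the reaction. The two hydrogens leave neighbouring atoms of the alcohol: H8 leaves carbon C8 and H4 leaves oxygen O4. They arrive on neighbouring atoms of the imine: the former H8 on carbon C6 and the former H4 on nitrogen N9. No bond forms between a carbon, nitrogen or oxygen of one molecule and such an atom of the other; H4 and H8 alone pass across. C8-O4 rises to a double bond, which makes the alcohol into formaldehyde, with two hydrogens on C8 and none on O4. C6-N9 drops to a single bond, which gives a secondary amine: N9 now bears the former H4 beside its methyl group, and C6 is a methylene carbon bearing the former H8 beside its original hydrogen and the ring. Counted from the separated molecules: electronic energies, gas phase, geometries from B3LYP-D3(BJ)/def2-SVP throughout. This step's barrier is 21.4 kcal/mol at B3LYP-D3(BJ)/def2-SVP and 26.4 kcal/mol at B3LYP-D3(BJ)/def2-TZVP: it moves by +5.0 kcal/mol. For that change the class's median is +5.8 kcal/mol over 92 steps computed alike; eight of ten lie between +5.0 kcal/mol and +6.7 kcal/mol; this step lies at the lower edge of that span. For a next step of this class computed alike: add the class's median to the barrier at B3LYP-D3(BJ)/def2-SVP and allow for 0.9 kcal/mol: in eight of ten or more of these steps the sum lay that near the barrier at B3LYP-D3(BJ)/def2-TZVP. On this step itself 21.4 kcal/mol with the median added gives 27.2 kcal/mol, 0.8 kcal/mol from the 26.4 kcal/mol at B3LYP-D3(BJ)/def2-TZVP: within that allowance; without the median added the miss is 5.0 kcal/mol; this step is one of the 92 steps counted.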